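Here is the drawing: `c1(C(F)(F)F)cc(cc(c1)Nc1[c:5](nccn1)[O-:6])C(F)(F)F.[CH3:4][Br:2]>>[c:5]1(nccnc1Nc1cc(C(F)(F)F)cc(C(F)(F)F)c1)[O:6][CH3:4].[Br-:2]`. O6 carries the negative charge and sits on C5, a carbon of a pyrazine ring. One neighbour of C5 in that ring is a ring nitrogen. The other is the ring carbon that bears the amino nitrogen, and that nitrogen holds an aryl ring with two trifluoromethyl groups. The partner is the bromomethane, where C4 is a methyl carbon with three hydrogens and Br2 attached.

As drawn, the step is a halide displacement at carbon by an aryloxide. Two bonds are at stake: the O6-C4 bond forms and the C4-Br2 bond breaks. In the product O6 carries the methyl group, and Br2 appears as bromide.

From the structures one would expect bromide to leave from the side opposite the attacking oxygen. The forecaster reasoned that a methyl carbon and a good leaving group should favour a low barrier. It judged the oxygen a poor nucleophile, with its charge spread into the pyrazine ring. The forecaster thought a contact from the neighbouring amino hydrogen should add to that stabilisation, and it reasoned that the aryl group should draw charge away further. Attack would have to give up some of this stabilisation, so the forecaster expected a barrier somewhat above that of a phenoxide-like anion. It expected the free energy barrier to stay close to the electronic one. The forecaster reasoned that the stabilised anion should keep the reaction only moderately exothermic. It expected a fairly central saddle point, perhaps slightly later than for stronger oxygen nucleophiles.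

Now the transition state. GFN2-xTB gave charges and Wiberg bond orders. The computed structure shows O6-C4 at 1.99 Å and C4-Br2 at 2.41 Å in the transition structure, with O6-C4-Br2 at 176° at the transition state. The bonding there comes to an O6-C4 bond order of 0.33 at the saddle and a C4-Br2 bond order of 0.57, beside an O6-C5 bond order of 1.35. For scale, the calculation finds C4-Br2 of length 1.96 Å at the reactant end of the path and an O6-C4 distance of 1.46 Å at the product end of the path. For the forming bond, the blind forecast of 1.97 Å for O6-C4 in the transition state turned out 0.02 Å too short. The guess of 2.33 Å for C4-Br2 came out 0.08 Å too short.

How high is the climb? Gas-phase free energy (low modes treated after Grimme, at 298 K and 1 atm) is meant, measured from the complex of the two partners, except where stated. OrbMol v2 (a neural network potential) provided both geometries and energies. This step has a barrier that comes to 16.8 kcal/mol. The blind forecast of 15.0 kcal/mol for the barrier turned out 1.8 kcal/mol too low. The path was followed from one initial conformer. The potential was built to copy ωB97M-V in def2-TZVPD.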